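The groups at the reacting atoms can be read from `CCOC(=O)[C:6](=[O:2])[CH:10]=[C:3]=[O:4].C1C[C:9](=[O:7])C1>>CCOC(=O)[C:6]1=[CH:10][C:3](=[O:4])[O:7][C:9]2(CCC2)[O:2]1`: an ethyl ester group sits on C6, which also bears O2 as its ketone oxygen, and next to C6 stands C10, with one hydrogen, joined by a double bond to the ketene carbon C3 and its oxygen O4. As drawn, from left to right, this step is a [4+2] cycloaddition of an alpha-oxoketene with a carbonyl compound to a 1,3-dioxin-4-one. In `CCOC(=O)[C:6](=[O:2])[CH:10]=[C:3]=[O:4]` the ester carbon is bonded directly to C6, and the chain O2, C6, C10, C3 holds the four reacting atoms of this molecule. The ethyl group and the ester carbon take part in no bond change. The partner `[O:7]=[C:9]1CCC1` is cyclobutanone, a four-membered carbon ring with C9 as its carbonyl carbon and O7 as its oxygen, and with a methylene group on each side of C9. Of this molecule, C9 and O7 are the reacting atoms; the three methylene carbons take part in no bond change. Two bonds form between the molecules: O2-C9 joins the ketone oxygen of the alpha-oxoketene to the carbonyl carbon of the cyclobutanone, and C3-O7 joins the ketene carbon to the carbonyl oxygen. In the chain, O2-C6 drops to a single bond, C6-C10 rises to a double bond and C10-C3 drops to a single bond. In the cyclobutanone, C9-O7 drops to a single bond. C3-O4 is drawn as a double bond on both sides of the arrow. New in `CCOC(=O)[C:6]1=[CH:10][C:3](=[O:4])[O:7][C:9]2(CCC2)[O:2]1` is a six-membered ring of O2, C6, C10, C3, O7 and C9. C9 now bears the two ring oxygens O2 and O7 and is the spiro atom shared with the four-membered carbon ring, while C6 bears the ester group and O2. The geometries come from B3LYP-D3(BJ)/def2-SVP; the barriers, electronic energies in the gas phase, count from the complex of the two partners. Counted from the separated molecules this step's barrier at B3LYP-D3(BJ)/def2-SVP is negative, -0.9 kcal/mol: the two first bind to a complex 7.2 kcal/mol below them, and the saddle point still lies below where they started; so the barriers here count from that complex. The depth of the complex is no sharp number here: in a double-zeta basis close partners borrow each other's basis functions, and that lowers both the complex and the transition state by a few kcal/mol against the separated molecules. +1.9 kcal/mol: by so much this step's barrier moves from B3LYP-D3(BJ)/def2-SVP, 6.3 kcal/mol, to B3LYP-D3(BJ)/def2-TZVP, 8.2 kcal/mol. The 248 steps of its class computed alike show +1.7 kcal/mol in the median for that change, eight of ten between +0.8 kcal/mol and +2.4 kcal/mol: this step lies inside that span. For a next step of this class computed alike: add the class's median to the barrier at B3LYP-D3(BJ)/def2-SVP and allow for 0.9 kcal/mol: in eight of ten or more of these steps the sum lay that near the barrier at B3LYP-D3(BJ)/def2-TZVP. On this step itself 6.3 kcal/mol with the median added gives 8.0 kcal/mol, 0.2 kcal/mol from the 8.2 kcal/mol at B3LYP-D3(BJ)/def2-TZVP: within that allowance; taken as it is, the barrier at B3LYP-D3(BJ)/def2-SVP misses that at B3LYP-D3(BJ)/def2-TZVP by 1.9 kcal/mol; this step is one of the 248 steps counted.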